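`[Pd+:5](<-[P:3](C(C)C)(C(C)C)C(C)C)(<-[OH:1][B-:4](O)(O)[c:2]1ccc(F)cc1)[c:6]1nc(CCCC)n(c1CO)Cc1ccc(cc1)-c1c(C(=O)O)scc1`

Look first at what stays the same on both sides of this step. Pd5 holds C6 of an imidazole ring throughout, and that ring keeps its butyl chain, its hydroxymethyl group and, on nitrogen, a benzyl group whose benzene ring leads on to a thiophene bearing a carboxylic acid. The acid and the hydroxymethyl group keep their hydrogens and stay out of the bond changes. O1 also stays in place, bonded to both Pd5 and B4. Now see the whole step: `[Pd+:5](<-[P:3](C(C)C)(C(C)C)C(C)C)(<-[OH:1][B-:4](O)(O)[c:2]1ccc(F)cc1)[c:6]1nc(CCCC)n(c1CO)Cc1ccc(cc1)-c1c(C(=O)O)scc1>>[Pd:5]([c:2]1ccc(F)cc1)([c:6]1c(CO)n(c(n1)CCCC)Cc1ccc(cc1)-c1ccsc1C(O)=O)(<-[P:3](C(C)C)(C(C)C)C(C)C)<-[OH:1][B:4](O)O`.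

The step is an aryl transfer from boron to palladium (a transmetalation). Pd5 carries triisopropylphosphine through P3. The origin of energies and structures is OrbMol v2 (a neural network potential). Read the left side of the drawing with care. B4 holds O1, two further hydroxy groups and, through C2, a fluorophenyl ring, and the drawing marks B4 negative and Pd5 positive. On the right side, B4 holds its hydroxy groups alone and both charges are gone, while Pd5 holds the fluorophenyl ring and the imidazole ring side by side in the drawing.

Which bonds change? C2 leaves B4 for Pd5. The drawing leaves the geometry open, and you can take it question by question. Where does C2 sit before the transfer? At the start C2 is bound to B4 and already reaches the fourth site on Pd5. How are the partners on Pd5 arranged during the transfer? At the saddle point C2 stands opposite P3, and O1 opposite C6. At the transition state the angle C6-Pd5-C2 comes to 90°; it is 105° at the start and 85° at the end. How far has the fluorophenyl ring travelled by then? Pd5-C2 runs from 2.34 Å at the start to 2.14 Å in the transition state and to 2.05 Å at the end. C2-B4 runs from 1.65 Å at the start to 2.02 Å in the transition state. What happens to the shape around B4? The sum of the three oxygen-boron-oxygen angles at B4 is 329° at the start, 343° at the saddle and 360° at the end. And the bonds that stay in place? At the start Pd5-O1 is 2.14 Å, at the saddle point 2.16 Å. Pd5-C6 reads 1.97 Å at the transition state, against 1.97 Å at the start and 1.96 Å at the end. The potential was trained to match ωB97M-V/def2-TZVPD.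

What does this path cost you? Energies are gas-phase electronic energy, counted from the first minimum. The profile opens with a climb of 10.5 kcal/mol to the saddle point. The barrier is that of a single starting conformer. The end lies 7.8 kcal/mol below the start. The same profile gives a return barrier of 18.3 kcal/mol. Only this step of the coupling was computed, starting from the bound boronate.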